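Study notes on this step. Start at the reactant end: two separate molecules, `C[Si](C)(C)[C:9]#[N+:5][O-:2]` and `C[C:7](F)=[CH2:6]`. In the silicon-bearing molecule, C9 carries the trimethylsilyl group and is triply bonded to N5. N5 has the formal plus charge, and O2, bonded to N5, has the formal minus charge. The other molecule has one carbon-carbon double bond, C6-C7. C6 is a methylene end, and C7 carries a methyl group and a fluorine.

Now the other end of the arrow, `C[Si](C)(C)[C:9]1=[N:5][O:2][C@:7](C)(F)[CH2:6]1`. It is a ring of five atoms, running C9, N5, O2, C7, C6 and back to C9. C9 keeps the trimethylsilyl group, and C7 keeps its methyl group and its fluorine. The formal charges of the reactant end are gone from this drawing.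

Reading the two drawings against each other gives the bond list. C9-C6 forms, a new bond from the silicon-bearing carbon to the methylene end. O2-C7 forms, a new bond from the oxygen to the carbon with the fluorine. C9-N5 drops to a double bond. C6-C7 drops to a single bond.

The step drawn here, read from left to right, is a 1,3-dipolar cycloaddition of a nitrile oxide to an alkene.

Open questions for the path. Where does the transition state lie? How high is it? Do C9-C6 and O2-C7 change together, or one after the other?

Conventions for these notes: energies are given in electronic energy at B3LYP-D3(BJ)/def2-SVP in the gas phase, unless something else is named, and a barrier is counted from the complex of the two partners. Also, bond orders are Wiberg bond orders in the IAO basis and charges are IAO charges.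

The two distances to watch all the way along are C9-C6 and O2-C7. In the calculation, 4% into the stretch of the path in which the bonds change, the electronic energy at B3LYP-D3(BJ)/def2-SVP in the gas phase stands at 16.0 kcal/mol above the complex of the two partners; C9-C6 is 2.50 Å long (bond order 0.07), O2-C7 is 2.53 Å long (0.06).

Next thing to locate is the saddle point. On the computed path, the transition state comes at 32% of the stretch of the path in which the bonds change. Judged by how far the bond changes have come, the transition state is early. The climb to it comes out as a 23.4 kcal/mol barrier in electronic energy above the complex of the two partners at B3LYP-D3(BJ)/def2-SVP in the gas phase. Right beside it goes a 25.0 kcal/mol barrier in electronic energy above the complex of the two partners at ωB97M-V/def2-TZVP//B3LYP-D3(BJ)/def2-SVP in the gas phase.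

Now the two new bonds, and the question of their sequence. Along the path C9-C6 changes before O2-C7. C9-C6 is half changed at 41% of the stretch of the path in which the bonds change, and O2-C7 is half changed at 59% of that stretch. The path runs in one stage.

Now the closing part of the stretch, with the same two distances to read once more. The optimised path has this: 97% into the stretch of the path in which the bonds change, the electronic energy at B3LYP-D3(BJ)/def2-SVP in the gas phase stands at 20.2 kcal/mol below the complex of the two partners; C9-C6 is 1.54 Å long (bond order 0.99), O2-C7 is 1.57 Å long (0.85). At 97% of that stretch the path is not yet at its end: the energy there lies 7.8 kcal/mol above the minimum at the product end of the path. Over the whole step the calculation finds a -28.0 kcal/mol reaction energy in electronic energy between the minima at the two ends of the path at B3LYP-D3(BJ)/def2-SVP in the gas phase. For steps of this kind the more reliable ωB97M-V/def2-TZVP puts the reaction energy about 10 kcal/mol lower than B3LYP-D3(BJ)/def2-SVP does, which would make it about -38 kcal/mol for this step.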